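How high is the barrier of this step, and how much room do I leave on a next one of its kind?

Start with the reaction as drawn: `C[S@@+:3]([CH2:7][C:8](N1CCCC1)=[CH2:4])[CH2-:2]>>C[S:3][CH2:2][CH2:4][C:8](N1CCCC1)=[CH2:7]`. Sulfur S3 carries the positive charge, and its three substituents are a methyl group, the methylene C2 with the negative charge, and the methylene C7. C7 is joined to C8, and C8 bears the nitrogen of a pyrrolidine ring and, through a double bond, the terminal methylene C4. As drawn, from left to right, this step is a [2,3]-sigmatropic rearrangement of an allylic sulfonium or ammonium ylide. C7-S3 breaks and C4-C2 forms, a new carbon-carbon bond between the two methylene carbons. C4-C8 drops to a single bond and C8-C7 rises to a double bond. At the saddle point the atoms S3, C2, C4, C8 and C7 form a ring of five atoms. The product `[CH2:7]=[C:8]([CH2:4][CH2:2][S:3]C)N1CCCC1` is a neutral sulfide: S3 and C2 bear no formal charge, C2 links S3 to C4, and the pyrrolidine nitrogen now stands on an alkene whose terminal methylene is C7.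

Counted from the reactant at its lowest located minimum: electronic energies, gas phase, geometries from B3LYP-D3(BJ)/def2-SVP throughout. +6.0 kcal/mol: by so much this step's barrier moves from B3LYP-D3(BJ)/def2-SVP, 2.4 kcal/mol, to ωB97M-V/def2-TZVP, 8.4 kcal/mol. In its class the 67 steps computed alike have a median move of +6.1 kcal/mol; eight of ten moves range from +4.2 kcal/mol to +8.8 kcal/mol: this step lies inside that span. The class's median added to the barrier at B3LYP-D3(BJ)/def2-SVP estimates the barrier at ωB97M-V/def2-TZVP for a next step computed alike, 2.7 kcal/mol being the allowance: in the class itself that held for eight of ten or more of the steps. This step's own barriers, 2.4 kcal/mol at B3LYP-D3(BJ)/def2-SVP and 8.4 kcal/mol at ωB97M-V/def2-TZVP, differ by 6.0 kcal/mol; once the median is added the distance is 0.1 kcal/mol (the sum: 8.5 kcal/mol): within the allowance. This step belongs to the 67 steps counted.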